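The bonds to make and break can be read straight off `C[Si:4](C)(C)[C@@H:6]1[CH:5]=[CH:7][CH:1]=[C:2]1C1CC1>>C[Si:4](C)(C)[C@:2]1(C2CC2)[CH:6]=[CH:5][CH:7]=[CH:1]1`: Si4-C2 forms and Si4-C6 breaks. The rest of the step is bookkeeping around the ring. On the left of the arrow the trimethylsilyl group stands on C6, the one ring carbon without a double bond, and C6 also carries a hydrogen. The five-membered ring has two double bonds as drawn, C7-C5 and C2-C1, and C2 carries the cyclopropyl group. C2 is bonded directly to C6, so the silicon travels one position round the ring, to the neighbouring carbon. The silicon atom has four bonds on each side of the arrow, three to methyl groups and one to a ring carbon. Only that ring carbon changes. The ring then has to rearrange its double bonds. C6 gives up the silicon and keeps its hydrogen, and C6-C5 rises to a double bond. C2 takes up the silicon, and C2-C1 drops to a single bond. Between those two carbons, C1-C7 rises to a double bond and C7-C5 drops to a single bond. The ring thus still holds two double bonds, in new places, and C2 is now its one carbon without a double bond, bearing the silyl group and the cyclopropyl group. The cyclopropyl group stays whole: none of its bonds changes. Reactant and product are isomers, with the same ring and the same substituents, and nothing enters or leaves. How high is the climb for this shift?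

Energies are electronic, at B3LYP-D3(BJ)/def2-SVP; the barrier is counted from the minimum at the reactant end of the path; each number in a solvent rests on single points at the gas-phase geometries and is set against the gas phase; 0.5 kcal/mol or less counts as about the same. For the shift from C6 to C2 the calculation gives a barrier of 17.3 kcal/mol in the gas phase. With the conductor-like model, acetonitrile lowers the barrier by 0.1 kcal/mol; toluene leaves it unchanged to the tenth of a kcal/mol: both count as about the same as in the gas phase. With SMD, acetonitrile lowers the barrier by 0.2 kcal/mol; toluene leaves it unchanged to the tenth of a kcal/mol: both count as about the same as in the gas phase. For each solvent the two continuum models, the conductor-like one and SMD, give barriers within 0.5 kcal/mol of each other. Charges are IAO charges. The labelled atoms are the silicon Si4 of the trimethylsilyl group and the ring carbons C1, C2, C5, C6 and C7: at them Si4-C2 forms, Si4-C6 breaks, C6-C5 and C1-C7 rise to double bonds, and C2-C1 and C7-C5 drop to single bonds. Signs aside, the labelled atoms bear about as much charge at the transition state as at the reactant end of the path. In every 100 steps computed alike whose labelled atoms bear about as much charge, signs aside, at the transition state, acetonitrile in the conductor-like model lowers the barrier in 46, raises it in 18 and leaves it about the same in 36: this step belongs to the 36 with about the same barrier; in SMD acetonitrile leaves this step's barrier about the same.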